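Which bonds have to be made and broken in `CCOC(=O)[C:7]1=[CH:4][O:9][C:1]1(C)C>>CCOC(=O)[C:7]([CH:4]=[O:9])=[C:1](C)C`? As drawn, from left to right, this step is a four-electron ring opening of a 2H-oxete. The one bond lost is O9-C1: it breaks, and no bond forms between atoms that were apart. What stands around it in the reactant? The ring has four atoms: O9 is joined to C1 and C4, C1 to C7, and C4 and C7 share a double bond. C1 carries two methyl groups, C4 one hydrogen and C7 the ethyl ester group. And the drawn product? No ring remains in it. C4-C7 drops to a single bond. O9-C4 rises to a double bond. C7-C1 rises to a double bond. C4, with its hydrogen, and O9 are now a formyl group on C7. Look at C7 in the product: you find three carbon neighbours, the ester carbon, C4 and C1. Nothing was optimised in a solvent model: the gas-phase geometries are kept, and the energy in such a model is computed on them as they are; one level serves throughout, B3LYP-D3(BJ)/def2-SVP, and the energies are electronic; a barrier is counted from the reactant at its lowest located minimum. This step's barrier is 18.1 kcal/mol in a conductor-like polarizable continuum model of acetonitrile and 18.3 kcal/mol in the SMD (solvation model based on density) continuum model of acetonitrile, and the shift is +0.2 kcal/mol. Across the 318 steps counted in this class, the median shift of the barrier is +0.3 kcal/mol; eight of ten lie between +0.1 kcal/mol and +0.5 kcal/mol; this step, itself counted, lies within that span. As for a further step of this class, the barrier in the SMD model of acetonitrile is estimated as the one in the conductor-like model of acetonitrile plus 0.3 kcal/mol; the margin on that is 0.2 kcal/mol, the span's greatest distance from the median; the margin speaks of the shift alone and leaves open whether either model is right; at 0.2 kcal/mol the margin is over half of the median's 0.3 kcal/mol: the rule says which way the barrier shifts rather than how far. This step's barrier by the rule is 18.1 kcal/mol plus 0.3 kcal/mol, which is 18.4 kcal/mol, beside 18.3 kcal/mol computed in the SMD model of acetonitrile, a distance of 0.1 kcal/mol, inside the margin; without the 0.3 kcal/mol of the rule the gap is 0.2 kcal/mol.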